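`COc1ccc([CH:4]=[N+:1]=[N-:8])cc1.Cl[C:7]#[CH:2]`

Start with what hangs on the atoms that will react. C4 is the carbon of the diazo group, and it carries one hydrogen and a para-methoxyphenyl ring. Next to it stands N1, the central nitrogen with the formal plus charge, and beyond that N8, the end nitrogen with the formal minus charge. The other partner is a two-carbon alkyne: C7 carries a chlorine, C2 carries a hydrogen, and the two carbons are joined by a triple bond. The reaction as drawn is `COc1ccc([CH:4]=[N+:1]=[N-:8])cc1.Cl[C:7]#[CH:2]>>COc1ccc([C@H:4]2[N:1]=[N:8][CH:2]=[C:7]2Cl)cc1`.

Read the product by walking around the ring from C4. C4 keeps its hydrogen and its aryl ring, and it is now bonded to N1 and to C7. N1 and N8 are joined by a double bond. N8 is bonded to C2, C2 is joined to C7 by a double bond, and C7 closes back onto C4. That makes a five-membered ring with two neighbouring nitrogens. The chlorine stays on C7, right next to the carbon that bears the aryl ring, and the hydrogen stays on C2, right next to N8. The carbon end of the diazo group has met the chlorine-bearing alkyne carbon, and the nitrogen end has met the other alkyne carbon. The alkyne has two different ends, and this orientation is the one drawn.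

C4 had three neighbours in the diazo compound and has four different ones in the product, so it is a stereocentre, and the drawing gives one hand of it. Both nitrogens stay in the molecule, and every atom of the two partners ends up in the product. Two bonds form in this step, C4-C7 and N8-C2, and none is marked as breaking. At the transition state the reacting atoms C4, N1, N8, C2 and C7 form a ring of five atoms. How high is this step?

Energies are electronic, at B3LYP-D3(BJ)/def2-SVP; the barrier is counted from the complex of the two partners; each number in a solvent rests on single points at the gas-phase geometries and is set against the gas phase; 0.5 kcal/mol or less counts as about the same. For this step the calculation finds a barrier of 16.6 kcal/mol in the gas phase. In the conductor-like model acetonitrile lowers the barrier by 0.2 kcal/mol and toluene lowers it by 0.1 kcal/mol: both count as about the same as in the gas phase. In SMD acetonitrile lowers the barrier by 0.8 kcal/mol and toluene lowers it by 0.5 kcal/mol: the second counts as about the same as in the gas phase. The two continuum models part most for acetonitrile: SMD gives a barrier 0.6 kcal/mol lower than the conductor-like model. The charges are IAO charges. The labelled atoms are the diazo carbon C4, the nitrogens N1 and N8, and the alkyne carbons C7 and C2; C4-C7 and N8-C2 form, C4-N1 drops to a single bond, and C7-C2 drops to a double bond. Signs aside, the labelled atoms bear 0.20 e less charge at the transition state than at the reactant end of the path. In every 100 steps computed alike whose labelled atoms bear over 0.10 e less charge, signs aside, at the transition state, acetonitrile in the conductor-like model lowers the barrier in 31, raises it in 33 and leaves it about the same in 36: this step belongs to the 36 with about the same barrier; in SMD acetonitrile lowers this step's barrier.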